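`C/[CH:4]=[CH:7]/[CH2:1][O:2]/[CH:3]=[CH:9]/CO`

Six atoms carry every bond change of this step: C4, C7, C1, O2, C3 and C9, and at the saddle point they form a ring of six atoms in a chair shape. The reactant `C/[CH:4]=[CH:7]/[CH2:1][O:2]/[CH:3]=[CH:9]/CO` is an open chain in which the methylene carbon C1 links the alkene C7-C4 to the oxygen O2, and O2 is bound in turn to the alkene carbon C3. The ends of this chain are C4, which bears a methyl group, and C9, which bears a hydroxymethyl group. In the product `C[C@H:4]([CH:7]=[CH2:1])[C@H:9](CO)[CH:3]=[O:2]` these two ends are joined. C9-C4 forms and O2-C1 breaks. Around them the double bonds change places: C3-O2 rises to a double bond, C1-C7 rises to a double bond, C9-C3 drops to a single bond, C7-C4 drops to a single bond. The result is an aldehyde with a vinyl group, and both C4 and C9 have become stereocentres.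

The saddle point and the minima on either side were optimised at B3LYP-D3(BJ)/def2-SVP in the gas phase; the other levels are single points on those geometries. How high is the barrier of this step, and by how much does the number differ when another level evaluates the energies? For what comes next, energies are given in electronic energy at B3LYP-D3(BJ)/def2-SVP in the gas phase, unless something else is named, and a barrier is counted from the reactant at its lowest located minimum.

The shifts are taken from the geometry's own level, one level after another. In electronic energy in the gas phase, the change from B3LYP-D3(BJ)/def2-SVP to M06-2X/6-31G(d)//B3LYP-D3(BJ)/def2-SVP raises the barrier, counted from the reactant at its lowest located minimum, by 6.7 kcal/mol. For the remaining level, in electronic energy in the gas phase, the change from B3LYP-D3(BJ)/def2-SVP to PBE0-D3(BJ)/def2-SVP//B3LYP-D3(BJ)/def2-SVP raises the barrier, counted from the reactant at its lowest located minimum, by 3.5 kcal/mol.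

The barriers themselves stand in the same order of levels: with the saddle point and the minima on both sides kept as optimised at B3LYP-D3(BJ)/def2-SVP, the barrier in electronic energy above the reactant at its lowest located minimum in the gas phase comes to 27.9 kcal/mol at B3LYP-D3(BJ)/def2-SVP, 34.6 kcal/mol at M06-2X/6-31G(d) and 31.4 kcal/mol at PBE0-D3(BJ)/def2-SVP.

What does the exchange of bonds return once the product has relaxed? At the geometry's own level the calculation finds a reaction energy of -16.4 kcal/mol in electronic energy between the separate, relaxed molecules of the two sides at B3LYP-D3(BJ)/def2-SVP in the gas phase. The second level yields a reaction energy of -16.8 kcal/mol in electronic energy between the separate, relaxed molecules of the two sides at M06-2X/6-31G(d)//B3LYP-D3(BJ)/def2-SVP in the gas phase. The third level has a reaction energy of -17.0 kcal/mol in electronic energy between the separate, relaxed molecules of the two sides at PBE0-D3(BJ)/def2-SVP//B3LYP-D3(BJ)/def2-SVP in the gas phase.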